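The fused pair of nitrogen-bearing rings, the piperazine ring, the methylpiperidine ring at its far end and the chlorine-bearing aryl ring stay the same on both sides of the step, and one drawing serves for start and end alike.

`CN1CCC(N2CCN(c3ncc4cc(-c5c(Cl)c[c:7]([NH:1][C:5](=[O:3])[C:8](C)(C)[CH3:4])[cH:2]c5Cl)c(=O)n(C)c4n3)CC2)CC1`

No bond forms or breaks: this is a turn around the bond from carbon to nitrogen in an N-aryl amide. Atom N1 carries H1, the aryl carbon C7 and the carbonyl carbon C5, while C5 holds O3 and C8, the central carbon of the tert-butyl group, to which the methyl carbon C4 belongs. The moving part is C5-N1, and the ring carbon C2 stands next to C7. The neural network potential OrbMol v2 produced both geometries and energies.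

The forecaster took the form at the outset, with C7 on the oxygen side and the ring lying in the amide plane near O3, for the global minimum. It reasoned that rotation would break the overlap of the nitrogen lone pair with the carbonyl, a costly loss in a plain secondary amide, but that here the lone pair was already partly shared with the ring and could turn fully toward it at the top. The chlorines, meta to nitrogen, were judged to make the ring mildly electron-poor and to help that donation, while standing too far from the axis to interfere. The tert-butyl group was thought to strain the form at the outset somewhat and to trim the barrier further. At the finish the forecaster pictured the aryl ring pressed against the tert-butyl group, forced out of the amide plane and deprived of its conjugation and its contact with O3, and it placed that form clearly uphill, by more than for a small acyl group. It also anticipated that C5-N1 would stretch at the top as it lost its double-bond character.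

The calculation begins with the atoms around the axis. The side of O3 is held by C7 at the outset and by H1 at the finish. At the top the torsion angle O3-C5-N1-H1 comes to 65°; it is about 180° at the outset and about 0° at the finish. The dihedral angle O3-C5-N1-C7 is about 0° at the outset, -66° at the top and about -170° at the finish. At the top C7 and H1 straddle the carbonyl plane and lean toward O3. The bond lengths and the shape at nitrogen come next. At the top C5-N1 measures 1.46 Å; it is 1.37 Å at the outset and 1.38 Å at the finish. The angle sum at N1 is 360° at the outset, about 340° at the top and 360° at the finish. C5-C8 is 1.54 Å at the outset, 1.52 Å at the top and 1.54 Å at the finish. The motion also reaches beyond the axis. C7-N1 turns as well on the way. The departure from flat about C7-N1 is about 0° at the outset, about 20° at the top and about 70° at the finish. C5-C8 turns as well on the way. The torsion angle N1-C5-C8-C4 is about -115° at the outset, -58° at the top and about 35° at the finish.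

The energies follow. The zero is the starting form, in gas-phase electronic energy, unless said otherwise. The path crosses a barrier of 14.3 kcal/mol in electronic energy. A single starting conformer underlies the barrier. Vibrational terms give a free energy barrier of 13.8 kcal/mol at 298 K (low modes after Grimme). Counted from the start, the final form is 6.7 kcal/mol higher in electronic energy. That leaves 7.6 kcal/mol in electronic energy for the reverse step. The free energy of the step at 298 K comes to 6.4 kcal/mol. Just one of the two paths over the top was calculated.

The forecast can now be set against the calculation. The potential approximates ωB97M-V/def2-TZVPD. Three verdicts remain. On the barrier in electronic energy the forecaster said 15.5 kcal/mol, which is 1.2 kcal/mol too high. On end minus start in electronic energy the forecaster offered 5.0 kcal/mol, which is 1.7 kcal/mol too low. For the axis at the transition state the forecast came to 1.44 Å, 0.02 Å too short.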